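`C[C:5]([CH3:1])=[CH:4][CH-:6][N+:7]#[C:10]C#N>>C[C:5](=[CH2:1])/[CH:4]=[CH:6]\[N:7]=[CH:10]\C#N`

`C[C:5]([CH3:1])=[CH:4][CH-:6][N+:7]#[C:10]c1ccc(C#N)cc1>>C[C:5](=[CH2:1])/[CH:4]=[CH:6]\[N:7]=[CH:10]\c1ccc(C#N)cc1`

Taken from left to right as drawn, each of the two reactions is a [1,6] shift of hydrogen from a methyl group, cis to the dipole on the far carbon of the vinyl group, to the nitrile carbon of a C-vinyl nitrile ylide, giving a 2-azatriene.

The cyano member and the 4-cyanophenyl member share one chain on the left-hand side. C5 carries a methyl group and the methyl carbon C1, which holds H1, and C5 is double-bonded to C4. C4 is joined to C6, which carries the formal negative charge. C6 is joined to N7, which carries the formal positive charge and a triple bond to C10. On the right-hand side of each reaction stands an open chain with no formal charges. In both members, H1-C10 is the new bond on the right-hand side, and H1-C1 is gone, so C1 is a methylene end there. C1-C5 rises to a double bond, C5-C4 drops to a single bond, and C4-C6 rises to a double bond. The triple bond between nitrogen and carbon on the left-hand side stands as a double bond on the right-hand side. The one group that is changed sits on C10 on both sides of each reaction, on an atom whose bonds change. In the cyano member it is a cyano group, with its carbon bonded straight to C10. In the 4-cyanophenyl member it is a 4-cyanophenyl group: a ring carbon is bonded to C10, and the cyano group of that ring sits at the para position.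

The structures of reactants and products were optimised once, in the gas phase, and both media use them; both reaction energies are defined alike: the difference between the reactant and the product, each at its lowest located minimum, with the left-hand side subtracted; the reaction energies compared are electronic ones, from the single level B3LYP-D3(BJ)/def2-SVP; reaction energies are ranked with their signs, the more negative being the lower, and not ranked at 1.0 kcal/mol or less apart.

In the gas phase, -21.4 kcal/mol is computed as the reaction energy of the cyano member, -25.1 kcal/mol as that of the 4-cyanophenyl member: the 4-cyanophenyl member is lower in reaction energy by 3.7 kcal/mol.

In a conductor-like polarizable continuum model of acetonitrile the reaction energy of the cyano member is -21.1 kcal/mol and that of the 4-cyanophenyl member -24.5 kcal/mol; the 4-cyanophenyl member's reaction energy is the lower of the two, by 3.4 kcal/mol.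

The difference, the 4-cyanophenyl member's reaction energy less the cyano member's, is what a formal exchange would cost or give: the 4-cyanophenyl member's reaction forwards together with the cyano member's backwards.

As the medium changes, the cyano member's reaction energy shifts by +0.3 kcal/mol, the 4-cyanophenyl member's by +0.6 kcal/mol; with its sign, the difference is -3.7 kcal/mol before and -3.4 kcal/mol after the change, 0.3 kcal/mol apart.

The count for this class covers 123 pairs built from 113 reactions: the median shift of a reaction energy is 0.3 kcal/mol in size, the median change of a difference 0.3 kcal/mol; eight in ten differences change by 0.7 kcal/mol or less; a lower member is named in the gas phase in 88 pairs; in the conductor-like model of acetonitrile that member stays lower in 78, gives way in none, and the call is too close in 10; this pair was itself counted for the class.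

For one more pair from the class, take the difference as it stands in the gas phase and use that value in the conductor-like model of acetonitrile: eight pairs out of ten stay within 0.7 kcal/mol; in 78 of the 88 ranked pairs the lower member stays the same; here the difference is no steadier than a single reaction energy, whose median shift is 0.3 kcal/mol against 0.3 kcal/mol; the accuracy of the continuum model is not what these counts test.

Carried over unchanged, this pair's difference would be off by 0.3 kcal/mol, within the 0.7 kcal/mol allowed; the 4-cyanophenyl member stays the lower member, in the gas phase and in the conductor-like model of acetonitrile.

How often such an estimate holds was counted on some computed cases of the class; for further cases it may hold less often.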